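Start at the reactant end of the path, where no bond has begun to change and the two molecules are still just as the scheme draws them. That scheme, with its reacting atoms labelled, is `Cl[C:6]#[N+:2][O-:8].COC(=O)[C:3]#[C:1]C(C)(C)C>>COC(=O)[c:3]1[o:8][n:2][c:6](Cl)[c:1]1C(C)(C)C`. The step drawn here, read from left to right, is a 1,3-dipolar cycloaddition of a nitrile oxide to an alkyne.

I read this the way I read any scheme: one partner, then the other, then across the arrow. The nitrile oxide `[O-:8][N+:2]#[C:6]Cl` is a chain of four atoms. Chlorine sits on C6, C6 is triple-bonded to N2, and N2 carries O8. N2 has the formal plus charge and O8 the formal minus charge. Neither N2 nor O8 bears any further group.

The alkyne `COC(=O)[C:3]#[C:1]C(C)(C)C` is the other partner. Its triple bond joins C3 and C1. C3 carries the methyl ester group, attached through the carbonyl carbon of the ester. C1 carries a tert-butyl group, attached through its central carbon, which holds three methyl groups. Neither alkyne carbon bears a hydrogen, and the two groups on the triple bond are different.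

Now across the arrow. Two new bonds appear, and the labels say exactly where. C6-C1 forms, joining the carbon that holds chlorine to the alkyne carbon that holds the tert-butyl group. O8-C3 forms, joining the oxygen to the alkyne carbon that holds the ester. No bond is drawn as broken. C1-C3 drops to a double bond. C6-N2 drops to a double bond. N2-O8 is drawn as a single bond on both sides of the arrow. The formal charges on N2 and O8 are gone from the drawing of the product.

The product `COC(=O)[c:3]1[o:8][n:2][c:6](Cl)[c:1]1C(C)(C)C` is an isoxazole, a ring of five atoms that runs C3, O8, N2, C6, C1 and back to C3. Every group stays where it began: the ester on C3, chlorine on C6, the tert-butyl group on C1. The oxygen and the nitrogen of the nitrile oxide end up as neighbours in the ring. At the saddle point the reacting atoms C6, N2, O8, C3 and C1 form a ring of five atoms.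

How far a bond has come means the share that it has made of its change in Wiberg bond order between the path's two ends; energies are electronic, at B3LYP-D3(BJ)/def2-SVP, in the gas phase, counted from the complex of the two partners. The step has a barrier of 14.9 kcal/mol and a reaction energy of -78.7 kcal/mol. At the saddle point C6-C1 measures 2.34 Å (bond order 0.23) and O8-C3 measures 2.34 Å (bond order 0.17). On the mean the two forming bonds have come 17% of their way at the saddle point; the 118 steps of its class computed alike show a median of 18%, eight of ten between 16% and 20%: this step lies at the lower edge of that span. Up to a reaction energy of -76.2 kcal/mol, their median, these steps make up the more downhill half, with saddle points at a median of 17%; the other half at 19%: in this class the bonds have come less far at the saddle points of the more downhill steps; this step is of the more downhill half. From class to class: of the 87 classes computed alike, the third whose median reaction energies are the most downhill (-107.9 kcal/mol to -31.5 kcal/mol) has its classes' saddle points at a median of 27%, the middle third 39%, the third at the uphill end (-9.5 kcal/mol to +39.7 kcal/mol) 51%; this step's class, at -76.2 kcal/mol, is of the first third; for related steps textbooks know this direction, the more downhill the earlier the saddle point, as the Hammond postulate.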